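Read as drawn, the reacting atoms of `CC(C)/[CH:4]=[S+:9]/[O-:3]` carry few groups: an isopropyl group and one hydrogen sit on C4, the central carbon of the isopropyl group being bonded directly to C4 and bearing two methyl groups. C4 is doubly bonded to S9, and S9 has C4 and O3 as its sole neighbours, with a positive formal charge on S9 and a negative one on O3. In `Fc1cccc([CH:7]=[CH2:1])c1`, C7 carries one hydrogen and a phenyl ring, and C1 is a methylene end with two hydrogens. The fluorine stands in the meta position of that ring, with one ring carbon between the carbon that bears it and the carbon bonded to C7. The whole reaction is drawn as `CC(C)/[CH:4]=[S+:9]/[O-:3].Fc1cccc([CH:7]=[CH2:1])c1>>CC(C)[C@@H:4]1[S:9][O:3][CH2:1][C@@H:7]1c1cccc(F)c1`. The step drawn here, read from left to right, is a 1,3-dipolar cycloaddition of a sulfine (a thiocarbonyl oxide) to an alkene.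

Two bonds form between the two molecules. C4-C7 joins the substituted carbon of the sulfine to the ring-bearing carbon of the alkene, and O3-C1 joins the oxygen of the sulfine to the methylene end. The three-atom unit C4, S9, O3 thus takes up the alkene at its two outer atoms, and S9, the atom in the middle, gains no new neighbour. C4-S9 drops to a single bond, and C7-C1 drops to a single bond. S9-O3 is drawn as a single bond on both sides, and the right-hand structure shows neither of the formal charges. None of the bonds present on the left is lost.

The product `CC(C)[C@@H:4]1[S:9][O:3][CH2:1][C@@H:7]1c1cccc(F)c1` contains a ring of five atoms, running C4, C7, C1, O3, S9 and back to C4. Within that ring the isopropyl group remains on C4, which is bonded to S9, and the fluorinated phenyl ring remains on C7, which is bonded to C1. The two substituted carbons are therefore neighbours, linked by the new bond C4-C7, and each keeps one hydrogen and is drawn as a stereocentre. C1 stands between C7 and O3 as the ring's methylene group. At the saddle point of this step the reacting atoms form a ring of five atoms, and its shape is endo.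

At B3LYP-D3(BJ)/def2-SVP in the gas phase: electronic energies, counted from the complex of the two partners; a bond's progress is the share made of its change in Wiberg bond order between the path's two ends. 15.7 kcal/mol up to the saddle point, -29.3 kcal/mol from end to end of the path. The saddle point in numbers: C4-C7 2.32 Å (bond order 0.33) and O3-C1 1.98 Å (bond order 0.42). There the two forming bonds have come 39% of their way on the mean; in its class, 299 steps computed alike, the median is 37% and eight of ten lie between 33% and 39%: this step lies at the upper edge of that span, within a point of its end. Cut in two at their median reaction energy, -30.6 kcal/mol, these steps part so: the more downhill half has its saddle points at a median of 36%, the other half at 38%: in this class the bonds have come less far at the saddle points of the more downhill steps; this step is of the less downhill half. Three classes computed alike, in the order of their median reaction energies, each with that median and with the median of how far the bonds have come at its saddle points: a 1,3-dipolar cycloaddition of a nitrile sulfide to an alkyne, 205 steps: -75.4 kcal/mol, 18%; this step's class, 299 steps: -30.6 kcal/mol, 37%; a cheletropic loss of sulfur dioxide from a 3-sulfolene to a diene, 408 steps: +1.1 kcal/mol, 54%. In this step's class the bonds have come within 4 points of the class's median in eight of ten or more of the steps: so much to allow for on a next step of the class; less far the more downhill that next step is. Oxidised sulfur needs a larger basis than def2-SVP. On the same geometries the more reliable ωB97M-V/def2-TZVP gives this step a barrier of 23.9 kcal/mol and a reaction energy of -23.4 kcal/mol. At ωB97M-V/def2-TZVP the median reaction energy for this step's class would be about -27 kcal/mol in place of -30.6 kcal/mol. At ωB97M-V/def2-TZVP the median reaction energy for the 1,3-dipolar cycloaddition of a nitrile sulfide to an alkyne would be about -83 kcal/mol in place of -75.4 kcal/mol. At ωB97M-V/def2-TZVP the median reaction energy for the cheletropic loss of sulfur dioxide from a 3-sulfolene to a diene would be about +14 kcal/mol in place of +1.1 kcal/mol.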